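`N#C[C:3]1=[C:5](c2ccc(Br)cc2)[C@@H:8]2O[C@H:9]1[CH:7]=[CH:6]2`

Notes to self on this bicycle. C3 carries the cyano group, C5 carries the bromophenyl ring, and C3-C5 is a double bond. C8 and C9 are the bridgeheads, linked through the bridging oxygen. C8 is bonded to C5 and C9 to C3, and C6-C7 is the other double bond of the frame.

The step as drawn: `N#C[C:3]1=[C:5](c2ccc(Br)cc2)[C@@H:8]2O[C@H:9]1[CH:7]=[CH:6]2>>N#C[C:3]#[C:5]c1ccc(Br)cc1.o1[cH:8][cH:6][cH:7][cH:9]1`.

The step drawn here, read from left to right, is a retro-Diels-Alder loss of an alkyne from a 7-oxanorbornadiene to a furan.

Reading the two sides against each other, C8-C5 and C9-C3 break. C3-C5 becomes the triple bond of the alkyne. C8-C6 and C7-C9 gain double-bond character, and C6-C7 drops to a single bond.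

How high should this be? From the structures, the forecaster reasoned that the bridging oxygen weakens the bicycle. Furan coming free should push the barrier down. The cyano group should polarise the transition state and ease the bond breaking, and the aryl ring should stabilise the new triple bond through conjugation. The forecaster guessed a barrier in the low range for this class. On the energy of reaction, the forecaster argued that two sigma bonds outweigh the pi bonds and the furan stabilisation regained. The step would then be mildly uphill in electronic energy.

Now the convention for everything below: energies are given in electronic energy at ωB97M-V/def2-TZVP//B3LYP-D3(BJ)/def2-SVP in the gas phase, unless something else is named, and a barrier is counted from the reactant at its lowest located minimum.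

The saddle point stands at a barrier of 39.8 kcal/mol in electronic energy above the reactant at its lowest located minimum at ωB97M-V/def2-TZVP//B3LYP-D3(BJ)/def2-SVP in the gas phase.

The blind forecast of 29.0 kcal/mol for the barrier in electronic energy above the reactant at its lowest located minimum at ωB97M-V/def2-TZVP//B3LYP-D3(BJ)/def2-SVP in the gas phase lies 10.8 kcal/mol under the calculated value.

So what does "the barrier" mean once the kind of energy changes? First rung of the ladder: the calculation has a barrier of 37.5 kcal/mol in electronic energy with zero-point energy above the reactant at its lowest located minimum at ωB97M-V/def2-TZVP//B3LYP-D3(BJ)/def2-SVP in the gas phase. The next rung is a barrier of 38.0 kcal/mol in enthalpy above the reactant at its lowest located minimum at ωB97M-V/def2-TZVP//B3LYP-D3(BJ)/def2-SVP in the gas phase. Then comes a barrier of 36.5 kcal/mol in free energy (harmonic, 1 atm) above the reactant at its lowest located minimum at ωB97M-V/def2-TZVP//B3LYP-D3(BJ)/def2-SVP in the gas phase. Switching the standard state brings a barrier of 36.5 kcal/mol in free energy (harmonic, 1 M) above the reactant at its lowest located minimum at ωB97M-V/def2-TZVP//B3LYP-D3(BJ)/def2-SVP in the gas phase.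

Reminder on the low modes: the treatment after Grimme gives each vibration an entropy between that of a harmonic oscillator and that of a free rotor, closer to the rotor the softer the vibration, while zero-point energy and enthalpy stay harmonic. With it, the saddle point stands at a barrier of 36.8 kcal/mol in free energy (low modes after Grimme, 1 atm) above the reactant at its lowest located minimum at ωB97M-V/def2-TZVP//B3LYP-D3(BJ)/def2-SVP in the gas phase. The matching entry for the other standard state is a barrier of 36.8 kcal/mol in free energy (low modes after Grimme, 1 M) above the reactant at its lowest located minimum at ωB97M-V/def2-TZVP//B3LYP-D3(BJ)/def2-SVP in the gas phase.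

And where does the count start? Taking the end of the path itself as the zero, the calculation has a barrier of 39.8 kcal/mol in electronic energy above the minimum at the reactant end of the path at ωB97M-V/def2-TZVP//B3LYP-D3(BJ)/def2-SVP in the gas phase.

Last question: where does the step lead? The path ends with a reaction energy in electronic energy between the minima at the two ends of the path at ωB97M-V/def2-TZVP//B3LYP-D3(BJ)/def2-SVP in the gas phase that comes to 13.1 kcal/mol. The geometry level has a reaction energy in electronic energy between the minima at the two ends of the path at B3LYP-D3(BJ)/def2-SVP in the gas phase that comes to 7.3 kcal/mol. The separated products give a reaction energy in electronic energy between the separate, relaxed molecules of the two sides at ωB97M-V/def2-TZVP//B3LYP-D3(BJ)/def2-SVP in the gas phase that comes to 17.8 kcal/mol.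

The blind forecast of 8.0 kcal/mol for the reaction energy in electronic energy between the separate, relaxed molecules of the two sides at ωB97M-V/def2-TZVP//B3LYP-D3(BJ)/def2-SVP in the gas phase lies 9.8 kcal/mol under the calculated value.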